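Begin with the groups on and around the reacting atoms in `O=C[C:6]([CH:7]=[CH2:4])=[CH2:1].CC/[CH:8]=[N:9]/C>>CC[C@@H:8]1[CH2:1][C:6](C=O)=[CH:7][CH2:4][N:9]1C`. A formyl group sits on C6, next to the methylene end C1. C7 bears one hydrogen and links C6 to the other methylene end, C4. In the second molecule, C8 carries an ethyl group and N9 a methyl group.

What has to change? C1-C8 forms and C4-N9 forms. C6-C7 rises to a double bond, C1-C6 drops to a single bond, C7-C4 drops to a single bond, and C8-N9 drops to a single bond. The transition state is endo, with its reacting atoms in a ring of six. The step drawn here, read from left to right, is a hetero-Diels-Alder reaction of a diene with a heterodienophile.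

What would you expect from these structures alone? The forecaster reasoned that the formyl group drew electron density out of the diene. It judged the imine an ordinary neutral partner, and it concluded that the pairing would not be strongly polarized. The imine was expected to be a less willing partner than an activated alkene because its pi bond should be reasonably strong and its nitrogen lone pair should add repulsion. The diene would also have to pay for reaching its planar s-cis form. The barrier should therefore stand above that of a plain diene and alkene pair. The forecaster expected the reaction to run clearly downhill, but the new carbon-nitrogen bond at C4-N9 should return less than a carbon-carbon bond would.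

Now to the calculation: unless the sentence names something else, read every energy as electronic energy at ωB97M-V/def2-TZVP on geometries from B3LYP-D3(BJ)/def2-SVP in the gas phase and every barrier as measured from the separated molecules. How high is the climb? This saddle point has a barrier of 24.2 kcal/mol at ωB97M-V/def2-TZVP//B3LYP-D3(BJ)/def2-SVP in the gas phase, in electronic energy, above the separated molecules. As to that climb, the blind forecast of 27.0 kcal/mol for the barrier in electronic energy above the separated molecules at ωB97M-V/def2-TZVP//B3LYP-D3(BJ)/def2-SVP in the gas phase turned out 2.8 kcal/mol too high.

Does the figure depend on the level? Hold the geometries still and look: keeping the structures of the saddle point and of the minima on both sides as B3LYP-D3(BJ)/def2-SVP gave them, the barrier in electronic energy above the separated molecules in the gas phase is 18.2 kcal/mol at B3LYP-D3(BJ)/def2-SVP, 28.3 kcal/mol at B3LYP/6-31G(d), 20.1 kcal/mol at M06-2X/6-31G(d), 16.4 kcal/mol at PBE0-D3(BJ)/def2-SVP and 24.2 kcal/mol at ωB97M-V/def2-TZVP. Now compare with the level that supplied those geometries. Take the first pair of that list, differing in both dispersion correction and basis set: in electronic energy in the gas phase, the change from B3LYP-D3(BJ)/def2-SVP to B3LYP/6-31G(d)//B3LYP-D3(BJ)/def2-SVP raises the barrier, counted from the separated molecules, by 10.1 kcal/mol. Next, in electronic energy in the gas phase, the change from B3LYP-D3(BJ)/def2-SVP to M06-2X/6-31G(d)//B3LYP-D3(BJ)/def2-SVP raises the barrier, counted from the separated molecules, by 1.9 kcal/mol. In the other direction, in electronic energy in the gas phase, the change from B3LYP-D3(BJ)/def2-SVP to PBE0-D3(BJ)/def2-SVP//B3LYP-D3(BJ)/def2-SVP lowers the barrier, counted from the separated molecules, by 1.8 kcal/mol.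

What does a continuum around the molecules do to the barrier? At B3LYP-D3(BJ)/def2-SVP, in electronic energy, a conductor-like polarizable continuum model of acetonitrile in place of the gas phase moves the barrier, counted from the separated molecules, by 0.8 kcal/mol: the two values count as about the same. Staying with that solvent, at B3LYP-D3(BJ)/def2-SVP, in electronic energy, the SMD (solvation model based on density) continuum model of acetonitrile in place of the gas phase moves the barrier, counted from the separated molecules, by 0.2 kcal/mol: the two values count as about the same. Change the solvent, and at B3LYP-D3(BJ)/def2-SVP, in electronic energy, a conductor-like polarizable continuum model of toluene in place of the gas phase moves the barrier, counted from the separated molecules, by 0.4 kcal/mol: the two values count as about the same. Finally, at B3LYP-D3(BJ)/def2-SVP, in electronic energy, the SMD (solvation model based on density) continuum model of toluene in place of the gas phase moves the barrier, counted from the separated molecules, by 0.1 kcal/mol: the two values count as about the same.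

Where does the step lead? The path has a -35.0 kcal/mol reaction energy at ωB97M-V/def2-TZVP//B3LYP-D3(BJ)/def2-SVP in the gas phase, in electronic energy, between the minima at the two ends of the path. The geometry's own level gives a -34.1 kcal/mol reaction energy at B3LYP-D3(BJ)/def2-SVP in the gas phase, in electronic energy, between the minima at the two ends of the path. The step also has a -36.7 kcal/mol reaction energy at ωB97M-V/def2-TZVP//B3LYP-D3(BJ)/def2-SVP in the gas phase, in electronic energy, between the separate, relaxed molecules of the two sides. The blind forecast of -29.0 kcal/mol for the reaction energy in electronic energy between the separate, relaxed molecules of the two sides at ωB97M-V/def2-TZVP//B3LYP-D3(BJ)/def2-SVP in the gas phase turned out 7.7 kcal/mol too high.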